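`CC(=O)c1ccc([C@@H:4]2[CH:5]=[CH:7][CH2:1][N:6]=[N:9]2)cc1`

Take C4-N9 and C1-N6, the two bonds that have to break in `CC(=O)c1ccc([C@@H:4]2[CH:5]=[CH:7][CH2:1][N:6]=[N:9]2)cc1>>CC(=O)c1ccc(/[CH:4]=[CH:5]/[CH:7]=[CH2:1])cc1.[N:6]#[N:9]`. As drawn, from left to right, this step is a retro-Diels-Alder loss of dinitrogen from a 3,6-dihydropyridazine to a diene. What do you have on the left? You have one molecule, built on a six-membered ring of four carbons and two nitrogens, and the ring atoms run C4, C5, C7, C1, N6, N9 and back to C4. The ring holds two double bonds, N6-N9 and C5-C7. What sits at the two carbons that lose their nitrogen? C1 is a methylene carbon with two hydrogens, bonded to N6 and C7. C4 carries one hydrogen and an aryl ring, and it is a stereocentre as drawn. That aryl ring is a benzene ring with an acetyl group para to C4. And on the right? You have two separate molecules. One is dinitrogen, made of N6 and N9, and N6-N9 rises to a triple bond. The other is an open chain of four carbons, C4, C5, C7 and C1, with the aryl ring on C4 and a methylene end at C1. Does any pair of atoms become bonded that was apart on the left? No: every bond on the right joins atoms that were already neighbours in the ring. What becomes of the carbon skeleton? C4-C5 rises to a double bond, C7-C1 rises to a double bond, and C5-C7 drops to a single bond. C4 is no stereocentre in the diene. Look at the drawn geometry of C4-C5 there: the aryl ring and C7 stand trans across it. The comparison is of electronic energies in the gas phase; one set of geometries, optimised at B3LYP-D3(BJ)/def2-SVP, serves both levels; reaction energies are differences between the separate, relaxed molecules of the two sides. At B3LYP/def2-SVP this step's reaction energy is -44.5 kcal/mol; at B3LYP-D3(BJ)/def2-SVP it is -38.2 kcal/mol, a shift of +6.3 kcal/mol. Within the class, over 345 counted steps, shifts run from +3.3 kcal/mol to +5.6 kcal/mol in eight cases of ten, with a median of +3.9 kcal/mol; this step is among those counted and lies over that span. Given a further step of the class, the estimate of the reaction energy at B3LYP-D3(BJ)/def2-SVP is the value at B3LYP/def2-SVP plus 3.9 kcal/mol, usually to within 1.7 kcal/mol (how far that span reaches from its median); the margin tells how well the one level can stand in for the other in this class, not how accurate either is. This step by the rule: -44.5 kcal/mol plus 3.9 kcal/mol comes to -40.6 kcal/mol; at B3LYP-D3(BJ)/def2-SVP the calculation gives -38.2 kcal/mol, a gap of 2.4 kcal/mol, outside the margin.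

How often such an estimate holds was counted on some computed cases of the class; for further cases it may hold less often.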